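In `CO[CH2:4][C@H:5](C)[O:2][C:9](SC)=[S:3]>>CO/[CH:4]=[CH:5]\C.CS[C:9](=[O:2])[SH:3]`, the carbon C5 carries a methyl group and the oxygen O2, and O2 links C5 to C9, which bears the thiocarbonyl sulfur S3 and a methylthio group. The neighbouring carbon C4 carries a methoxy group and the hydrogen H4. As drawn, from left to right, this step is a Chugaev elimination. As drawn, H4-S3 forms while H4-C4 and C5-O2 break. C4-C5 rises to a double bond, O2-C9 rises to a double bond and C9-S3 drops to a single bond. At the transition state the reacting atoms form a ring of six atoms.

From these structures the hydrogen would be expected to move across the ring in a pericyclic fashion, with no intermediate. The forecaster reasoned that C5-O2 would be the weaker and more polarizable of the two breaking bonds. Stretching it should place partial positive charge on C5, which the methyl group there should tolerably stabilize. The forecaster judged S3 a soft, weak base, and it inferred that the hydrogen transfer would lag. C5-O2 was thought to change earlier than H4-C4. The forecaster argued that the methoxy group on C4 would lower the barrier through its oxygen lone pair. It reasoned that breaking a carbon-oxygen and a carbon-hydrogen bond would still outweigh the gain of a carbonyl and an alkene. The forecaster pictured a central transition state, and it concluded that the path would pass through one saddle in a single stage.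

Energies are given in electronic energy at B3LYP-D3(BJ)/def2-SVP in the gas phase, unless something else is named, and a barrier is counted from the minimum at the reactant end of the path. The charges are IAO charges and the bond orders are of Wiberg's kind, in the IAO basis. Consider C5-O2, H4-C4 and H4-S3 on the climb: at 26% of the stretch of the path in which the bonds change the electronic energy at B3LYP-D3(BJ)/def2-SVP in the gas phase is 21.7 kcal/mol above the minimum at the reactant end of the path, with H4-S3 at 2.18 Å (bond order 0.07), H4-C4 at 1.11 Å (0.85), C5-O2 at 1.83 Å (0.62). Where does the transition state lie? The transition state lies at 60% of the stretch of the path in which the bonds change. The blind forecast that the transition state would be central holds: judged by how far the bond changes have come at the transition state, 44% on average (under 40% early, over 60% late), the transition state is central; the per cent of the stretch says where it lies on the way, which is another measure. As to the shape of the profile, the blind forecast that the path would run in one stage holds: the path has a single stage. The saddle point stands at a barrier in electronic energy above the minimum at the reactant end of the path at ωB97M-V/def2-TZVP//B3LYP-D3(BJ)/def2-SVP in the gas phase that comes to 35.4 kcal/mol. The path's own profile gives a barrier in electronic energy above the minimum at the reactant end of the path at B3LYP-D3(BJ)/def2-SVP in the gas phase that comes to 29.4 kcal/mol. The blind forecast of 34.0 kcal/mol for the barrier in electronic energy above the minimum at the reactant end of the path at B3LYP-D3(BJ)/def2-SVP in the gas phase was 4.6 kcal/mol too high.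

Do the bonds change together or one after the other? The blind forecast that C5-O2 would change before H4-C4 along the path holds: along the path H4-C4 lags behind C5-O2. C5-O2 is half changed at 44% of the stretch of the path in which the bonds change, and H4-C4 is half changed at 70% of that stretch. For the two bonds at the migrating hydrogen, along the path H4-C4 and H4-S3 change together. Next comes H4 between C4 and S3, with C5-O2 beside them: at 74% of the stretch of the path in which the bonds change the electronic energy at B3LYP-D3(BJ)/def2-SVP in the gas phase is 26.4 kcal/mol above the minimum at the reactant end of the path, with H4-S3 at 1.63 Å (bond order 0.56), H4-C4 at 1.46 Å (0.35), C5-O2 at 2.24 Å (0.11). At 74% of that stretch the path is not yet at its end: the energy there lies 28.8 kcal/mol above the minimum at the product end of the path. The step has a -2.4 kcal/mol reaction energy in electronic energy between the minima at the two ends of the path at B3LYP-D3(BJ)/def2-SVP in the gas phase.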